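Let's begin with what the two paths share. You start from the same pair of molecules each time: `CCOc1cccc([C:2]#[N+:1][S-:8])c1`, in which C2 is joined to N1 and N1 to S8, and the alkyne `Br[C:6]#[CH:4]`, in which C6 carries the bromine and C4 carries the hydrogen. Keep those labels in mind, because they name the same atoms on both paths. The aryl ring with its ethoxy group stays attached to C2 throughout, and none of its bonds appears among those that change. Each product is drawn with a new five-membered ring holding one nitrogen, one sulfur and three carbons. In each path two bonds form, one at C2 and one at S8.

So where is the fork? It lies in which alkyne carbon goes to which end of the three-atom unit. Look at the substituted carbon at sulfur path: `CCOc1cccc([C:2]#[N+:1][S-:8])c1.Br[C:6]#[CH:4]>>CCOc1cccc(-[c:2]2[n:1][s:8][c:6](Br)[cH:4]2)c1`. Here C2-C4 forms and S8-C6 forms, and the bromine-bearing carbon is bonded to sulfur in `CCOc1cccc(-c2cc(Br)sn2)c1`. Now look at the substituted carbon at carbon path: `CCOc1cccc([C:2]#[N+:1][S-:8])c1.Br[C:6]#[CH:4]>>CCOc1cccc(-[c:2]2[n:1][s:8][cH:4][c:6]2Br)c1`. Here C2-C6 forms and S8-C4 forms, and the bromine-bearing carbon is bonded to C2 in `CCOc1cccc(-c2nscc2Br)c1`, with the hydrogen-bearing carbon on sulfur.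

That leaves you with two open questions. How far has each new bond come at each transition state? And what barrier does each path have?

You need a yardstick for the bonds, and here it is: bond orders are Wiberg bond orders in the IAO basis, at B3LYP-D3(BJ)/def2-SVP. Take the substituted carbon at sulfur path. C2-C4 has made 18% of its change in bond order at the transition state of the substituted carbon at sulfur path, and S8-C6 has made 16% of its change in bond order. Does one new bond run in front of its partner here? At the transition state of the substituted carbon at sulfur path, C2-C4 and S8-C6 are about equally far along.

Put the same questions to the other path. C2-C6 has made 17% of its change in bond order at the transition state of the substituted carbon at carbon path, and S8-C4 has made 21% of its change in bond order. Is one of these bonds in front? At the transition state of the substituted carbon at carbon path, S8-C4 and C2-C6 are about equally far along.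

Now for the energies: barriers are counted from the separated molecules; unless something else is named they are given in electronic energy, in the gas phase, at ωB97M-V/def2-TZVP//B3LYP-D3(BJ)/def2-SVP. The two paths start from the same pair of molecules, which gives you one common zero for both. What barrier does each path have from there? Going from the substituted carbon at sulfur path to the substituted carbon at carbon path lowers the barrier in electronic energy above the separated molecules at ωB97M-V/def2-TZVP//B3LYP-D3(BJ)/def2-SVP in the gas phase by 1.3 kcal/mol, from 13.0 kcal/mol to 11.7 kcal/mol. The calculation's verdict on the pair is this: the substituted carbon at carbon path is favoured over the substituted carbon at sulfur path, of the paths computed.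

What sets the two transition states apart? Take one question at a time, beginning with the overall progress of the new bonds. The mean share of their change in bond order that the two forming bonds have made at the transition state of the substituted carbon at sulfur path, 17%, and that at the transition state of the substituted carbon at carbon path, 19%, are about the same. Next, how evenly are the two forming bonds balanced at each saddle point? The synchronicity at the transition state of the substituted carbon at carbon path, 0.89, is smaller than that at the transition state of the substituted carbon at sulfur path, 0.95. And where do the saddle points stand on their paths? The transition state is early in both paths.

Now go to the far end of each path, the two products. What energy does each path release overall? The reaction energy in electronic energy between the separate, relaxed molecules of the two sides at ωB97M-V/def2-TZVP//B3LYP-D3(BJ)/def2-SVP in the gas phase on the substituted carbon at sulfur path, -90.5 kcal/mol, and that on the substituted carbon at carbon path, -89.7 kcal/mol, are about the same.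

Lay one more pair of barriers beside the ones you already have, and you can judge for yourself how far the gap hangs on the method. The barrier in electronic energy above the separated molecules at B3LYP-D3(BJ)/def2-SVP in the gas phase on the substituted carbon at sulfur path, 8.8 kcal/mol, is higher than that on the substituted carbon at carbon path, 7.6 kcal/mol.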